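Take the reaction as drawn, `C[C:8](=O)[N:4](O)[CH:3]=[C:9]=N>>[H]/N=[C:9]([C:8](C)=O)\[CH:3]=[N:4]\O`, and start with the groups. N4 carries three things: a hydroxyl group, the acetyl group through its carbonyl carbon C8, and C3. C3 holds one hydrogen and is doubly bonded to C9, and C9 is doubly bonded in turn to a terminal nitrogen. What do you find on the other side of the arrow? The acetyl group now sits on C9, and N4 is left with its hydroxyl group and C3. So C8-C9 forms and C8-N4 breaks. C3-N4 rises to a double bond, and C9-C3 drops to a single bond. What holds these four atoms together on the way? At the saddle point, the reacting atoms C8, N4, C3 and C9 form a ring of four atoms.

The saddle point and the minima on both sides were optimised at B3LYP-D3(BJ)/def2-SVP. The other two levels you will meet, M06-2X/def2-TZVP and ωB97M-V/def2-TZVP, are single points on those geometries. So you have two questions to keep in mind. How high is the barrier at each level? And how far apart do the levels put it?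

A word on the counting first: barriers are counted from the minimum at the reactant end of the path; unless something else is named they are given in electronic energy, in the gas phase, at B3LYP-D3(BJ)/def2-SVP. For this shift of the acetyl group, the calculation gives a barrier in electronic energy above the minimum at the reactant end of the path at B3LYP-D3(BJ)/def2-SVP in the gas phase that comes to 54.3 kcal/mol. Now take the same structures to the next level in your list. The single point there yields a barrier in electronic energy above the minimum at the reactant end of the path at M06-2X/def2-TZVP//B3LYP-D3(BJ)/def2-SVP in the gas phase that comes to 58.9 kcal/mol. The remaining level brings a barrier in electronic energy above the minimum at the reactant end of the path at ωB97M-V/def2-TZVP//B3LYP-D3(BJ)/def2-SVP in the gas phase that comes to 56.9 kcal/mol.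

What about the two ends of the path, leaving the saddle point aside? The optimisation level puts them at a reaction energy in electronic energy between the minima at the two ends of the path at B3LYP-D3(BJ)/def2-SVP in the gas phase that comes to -6.9 kcal/mol. The next single point yields a reaction energy in electronic energy between the minima at the two ends of the path at M06-2X/def2-TZVP//B3LYP-D3(BJ)/def2-SVP in the gas phase that comes to -5.9 kcal/mol. The remaining one brings a reaction energy in electronic energy between the minima at the two ends of the path at ωB97M-V/def2-TZVP//B3LYP-D3(BJ)/def2-SVP in the gas phase that comes to -8.1 kcal/mol.

Now return to the barrier and set each single-point level beside the level of the geometries. How large is the step in each case? Taking the levels in the same order, going from B3LYP-D3(BJ)/def2-SVP to M06-2X/def2-TZVP//B3LYP-D3(BJ)/def2-SVP, in electronic energy in the gas phase, raises the barrier, counted from the minimum at the reactant end of the path, by 4.5 kcal/mol. For the remaining level, going from B3LYP-D3(BJ)/def2-SVP to ωB97M-V/def2-TZVP//B3LYP-D3(BJ)/def2-SVP, in electronic energy in the gas phase, raises the barrier, counted from the minimum at the reactant end of the path, by 2.6 kcal/mol.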